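Notes to self on the ring closure between `CC[C:1](C)=[N+:5]=[N-:3]` and `C[C:8]#[C:9]C(F)(F)F`, starting at the reactant end, where the two partners are still two separate molecules.

What the drawings say. In the diazo partner, C1 carries an ethyl and a methyl group and is double-bonded to N5, which bears the formal positive charge. N5 is double-bonded to the terminal N3, which bears the formal negative charge. In the alkyne, C8 carries a methyl group and C9 carries the trifluoromethyl group, with a triple bond between them. The product is `CC[C@@:1]1(C)[N:5]=[N:3][C:8](C)=[C:9]1C(F)(F)F`. Its ring has five members: C1, N5, N3, C8 and C9.

Bond bookkeeping from the drawings. C1-C9 forms and N3-C8 forms, so two new bonds close the ring. C1-N5 drops to a single bond. C9-C8 goes from triple to double. The formal charges on the nitrogens are gone in the product, and C1 has become a stereocentre with four different neighbours. The regiochemistry is fixed by the labels: the carbon end of the diazo unit meets the alkyne carbon that holds the trifluoromethyl group, and the terminal nitrogen meets the methyl-bearing carbon. At the transition state the reacting atoms form a ring of five atoms.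

Questions to carry along the path. How many stages does the path have? Where along the bond changes does the transition state lie? How high is it? And where do the two new bonds stand at each stop?

Conventions, so I do not mix things up later: bond orders are Wiberg bond orders in the IAO basis. Also, unless something else is named, an energy here is an electronic energy at B3LYP-D3(BJ)/def2-SVP in the gas phase, and a barrier is counted from the complex of the two partners.

On the number of stages, the path has a single stage.

Stop one, close to the reactant end. What to look at here is the pair of gaps that will become the ring bonds, and what the energy is at this spot. In the calculation, 2% into the stretch of the path in which the bonds change, the electronic energy at B3LYP-D3(BJ)/def2-SVP in the gas phase stands at 6.7 kcal/mol above the complex of the two partners; C1-C9 is 2.72 Å long (bond order 0.06), N3-C8 is 2.65 Å long (0.06).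

Next thing to find is the top of the profile. According to the computed path, the transition state lies at 34% of the stretch of the path in which the bonds change, and judged by how far the bond changes have come, the transition state is early. The height of that top comes out as a barrier of 11.6 kcal/mol in electronic energy above the complex of the two partners at B3LYP-D3(BJ)/def2-SVP in the gas phase. A single-point energy on the same geometry gives a barrier of 13.1 kcal/mol in electronic energy above the complex of the two partners at ωB97M-V/def2-TZVP//B3LYP-D3(BJ)/def2-SVP in the gas phase.

Beyond the top, I want a marker for each new bond on its own. For the carbon-carbon contact, C1-C9 reaches half of its change at 53% of the stretch of the path in which the bonds change. For the nitrogen-carbon contact, N3-C8 reaches half of its change at 58% of that stretch.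

Last stop, on the product side of the top. Look again at the same two distances and their bond orders, and at where the energy now sits relative to the starting complex. The optimised path has it like this: 74% into the stretch of the path in which the bonds change, the electronic energy at B3LYP-D3(BJ)/def2-SVP in the gas phase stands at 12.1 kcal/mol below the complex of the two partners; C1-C9 is 1.87 Å long (bond order 0.77), N3-C8 is 1.83 Å long (0.74).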